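The bonds to be made in `N#Cc1ccc([N:8]=[N+:1]=[N-:5])cc1.CO/[CH:7]=[CH:3]/C>>CO[C@H:7]1[N:5]=[N:1][N:8](c2ccc(C#N)cc2)[C@@H:3]1C` are N8-C3 and N5-C7. N8 is the azide nitrogen that carries the aromatic ring with the cyano group, N1 is the central azide nitrogen, and N5 is the terminal one. C3 is the alkene carbon that bears the methyl group, and C7 is the alkene carbon that bears the methoxy group. The double bond C3-C7 drops to a single bond, and N8-N1 drops to a single bond. The product ring holds five atoms: C7, N5, N1, N8 and C3. In that ring the methoxy-bearing C7 is bonded to N5, and the methyl-bearing C3 is bonded to N8. The step drawn here, read from left to right, is a 1,3-dipolar cycloaddition of an azide to an alkene.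

The structures of the saddle point and of the minima on both sides were optimised at B3LYP-D3(BJ)/def2-SVP, and at that saddle point the reacting atoms form a ring of five atoms. Every other level named below is a single point on those structures. How high does the saddle point stand above the separated molecules? How much energy lies between the two sides of the step? And how far does each answer differ from level to level? Unless the sentence names something else, read every energy as electronic energy at B3LYP-D3(BJ)/def2-SVP in the gas phase and every barrier as measured from the separated molecules. The optimisation level itself yields a 14.8 kcal/mol barrier at B3LYP-D3(BJ)/def2-SVP in the gas phase, in electronic energy, above the separated molecules. For the whole step it yields a -28.4 kcal/mol reaction energy at B3LYP-D3(BJ)/def2-SVP in the gas phase, in electronic energy, between the separate, relaxed molecules of the two sides.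

The single points run through the basis sets and turn to two other functionals at the end. What do the basis sets give? The first single point comes to a 20.3 kcal/mol barrier at B3LYP/6-31G(d)//B3LYP-D3(BJ)/def2-SVP in the gas phase, in electronic energy, above the separated molecules. Beside that barrier stands a -23.0 kcal/mol reaction energy at B3LYP/6-31G(d)//B3LYP-D3(BJ)/def2-SVP in the gas phase, in electronic energy, between the separate, relaxed molecules of the two sides, and going from B3LYP-D3(BJ)/def2-SVP to B3LYP/6-31G(d)//B3LYP-D3(BJ)/def2-SVP, in electronic energy in the gas phase, raises the barrier, counted from the separated molecules, by 5.5 kcal/mol. The second single point arrives at a 13.0 kcal/mol barrier at B3LYP-D3(BJ)/6-31G(d)//B3LYP-D3(BJ)/def2-SVP in the gas phase, in electronic energy, above the separated molecules. With it goes a -30.1 kcal/mol reaction energy at B3LYP-D3(BJ)/6-31G(d)//B3LYP-D3(BJ)/def2-SVP in the gas phase, in electronic energy, between the separate, relaxed molecules of the two sides, and going from B3LYP-D3(BJ)/def2-SVP to B3LYP-D3(BJ)/6-31G(d)//B3LYP-D3(BJ)/def2-SVP, in electronic energy in the gas phase, lowers the barrier, counted from the separated molecules, by 1.8 kcal/mol. The third single point returns an 18.0 kcal/mol barrier at B3LYP-D3(BJ)/def2-TZVP//B3LYP-D3(BJ)/def2-SVP in the gas phase, in electronic energy, above the separated molecules. The whole step there comes to a -22.5 kcal/mol reaction energy at B3LYP-D3(BJ)/def2-TZVP//B3LYP-D3(BJ)/def2-SVP in the gas phase, in electronic energy, between the separate, relaxed molecules of the two sides, and going from B3LYP-D3(BJ)/def2-SVP to B3LYP-D3(BJ)/def2-TZVP//B3LYP-D3(BJ)/def2-SVP, in electronic energy in the gas phase, raises the barrier, counted from the separated molecules, by 3.2 kcal/mol.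

What do the two other functionals give? The first of them has an 18.0 kcal/mol barrier at PBE0-D3(BJ)/def2-TZVP//B3LYP-D3(BJ)/def2-SVP in the gas phase, in electronic energy, above the separated molecules. Its whole step comes to a -31.3 kcal/mol reaction energy at PBE0-D3(BJ)/def2-TZVP//B3LYP-D3(BJ)/def2-SVP in the gas phase, in electronic energy, between the separate, relaxed molecules of the two sides, and going from B3LYP-D3(BJ)/def2-SVP to PBE0-D3(BJ)/def2-TZVP//B3LYP-D3(BJ)/def2-SVP, in electronic energy in the gas phase, raises the barrier, counted from the separated molecules, by 3.2 kcal/mol. The final level has a 23.3 kcal/mol barrier at ωB97X-D/def2-TZVP//B3LYP-D3(BJ)/def2-SVP in the gas phase, in electronic energy, above the separated molecules. Next to it stands a -29.1 kcal/mol reaction energy at ωB97X-D/def2-TZVP//B3LYP-D3(BJ)/def2-SVP in the gas phase, in electronic energy, between the separate, relaxed molecules of the two sides, and going from B3LYP-D3(BJ)/def2-SVP to ωB97X-D/def2-TZVP//B3LYP-D3(BJ)/def2-SVP, in electronic energy in the gas phase, raises the barrier, counted from the separated molecules, by 8.5 kcal/mol.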